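Which groups sit on or next to the reacting atoms? The reaction as drawn is `CC(C)[CH:2](C(C)C)[S:8][S@:4](C)=[O:6]>>CC(C)[C:2](C(C)C)=[S:8].C[S:4][OH:6]`. In the reactant, a thiosulfinate, C2 is a secondary carbon: it bears two isopropyl groups, the hydrogen H2 and the sulfur S8. Each isopropyl group is joined to C2 through its central carbon. S8 links C2 to the second sulfur, S4. S4 is a stereocentre as drawn, and it bears a methyl group and the oxygen O6, to which it is drawn with a double bond. The step drawn here, read from left to right, is a syn elimination of a thiosulfinate over five centres, giving a thiocarbonyl compound and a sulfenic acid.

Which bonds to hydrogen and between the two sulfurs change? H2-C2 breaks and H2-O6 forms, so the hydrogen passes from carbon to oxygen. S8-S4 breaks in the same step, and the one molecule becomes two.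

What shape do the reacting atoms take at the saddle point? There C2, S8, S4, O6 and H2 form a ring of five atoms.

What is new in the two products? In the thiocarbonyl compound, C2-S8 rises to a double bond, and C2 now bears no hydrogen. In the sulfenic acid, S4-O6 drops to a single bond, and O6 now bears the former H2 as a hydroxyl group.

Both barriers count from the reactant at its lowest located minimum, at B3LYP-D3(BJ)/def2-SVP, with geometries and harmonic frequencies of that level, as an ideal gas at 298.15 K and 1 atm; in this class one molecule passes through the saddle point. Three terms lead from the electronic barrier to the free energy of activation: zero-point energy, thermal enthalpy, and minus the temperature times the entropy, each as a change. For this step the calculation gives 16.6 kcal/mol in electronic energy and 13.2 kcal/mol in free energy: its correction is -3.4 kcal/mol. With 96 of the class's steps counted the median correction is -3.2 kcal/mol; four in five range from -4.1 kcal/mol to -2.8 kcal/mol; the step told here lies inside that range. On a further step of the class take 3.2 kcal/mol off the electronic barrier and keep a margin of 0.9 kcal/mol: that held in at least four of five counted steps. For this step the median correction gives 13.4 kcal/mol, the computed barrier 13.2 kcal/mol: a gap of 0.2 kcal/mol, inside the margin. The def2-SVP basis is too small for the bonds of oxidised sulfur. B3LYP-D3(BJ)/def2-SVP puts this step's electronic barrier too low: on the same geometries ωB97M-V/def2-TZVP gives 28.3 kcal/mol.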